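`O=[S:9]1(=O)[CH2:6][CH:8]=[CH:2][C@H:3]1F`

Notes to self on this one. C3 carries a fluorine and one hydrogen, and it is a stereocentre as drawn. C6 is a plain methylene end. Both are bonded to S9, which carries two oxygens. C2 and C8 sit next to them, each with one hydrogen, and are joined by the ring's double bond. The reactant, `O=[S:9]1(=O)[CH2:6][CH:8]=[CH:2][C@H:3]1F`, is a five-membered ring. Going round it: S9, C3, C2, C8, C6, back to S9.

The whole step: `O=[S:9]1(=O)[CH2:6][CH:8]=[CH:2][C@H:3]1F>>O=[S:9]=O.F/[CH:3]=[CH:2]/[CH:8]=[CH2:6]`. C3-S9 and C6-S9 both break, which frees sulfur dioxide, `O=S=O`, and leaves the diene `[CH2:6]=[CH:8]/[CH:2]=[CH:3]/F`. The four carbons stay linked in the order C3, C2, C8, C6. C2-C3 rises to a double bond, C6-C8 rises to a double bond, and C8-C2 drops to a single bond. In the product as drawn, the fluorine and C8 lie on opposite sides of the C2-C3 double bond.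

From the structures one would expect a cheletropic extrusion that runs in one stage through a single transition state. The forecaster reasoned that both carbon-sulfur bonds would have to be well stretched before the diene and the second sulfur-oxygen double bond could take shape, though it was mistaken about that double bond, which is already there in the reactant. That demand should set the height of the barrier, and the fluorine on C3 should lower it slightly. The forecaster argued that the fluorine would weaken C3-S9. The forecaster pictured radical-like or cationic character at C3 during cleavage, and it thought C3 would bear that better than the unsubstituted C6. C3-S9 was therefore expected to lengthen first, with C6-S9 expected to follow. The forecaster judged the step to be mildly uphill, and it concluded that the transition state would be central.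

Four things to check from here: the height of the barrier, the sequence of the two cleavages, the position of the transition state, and the number of stages.

Conventions for these notes: barriers are counted from the minimum at the reactant end of the path; unless something else is named they are given in electronic energy, in the gas phase, at B3LYP-D3(BJ)/def2-SVP. And for the bonds, by bond order is meant the Wiberg bond order in the IAO basis, by charge the IAO charge.

Begin at the reactant end of the path and watch the two bonds to S9. 2% into the stretch of the path in which the bonds change, the electronic energy at B3LYP-D3(BJ)/def2-SVP in the gas phase stands at 3.2 kcal/mol above the minimum at the reactant end of the path; C6-S9 is 1.86 Å long (bond order 0.72), C3-S9 is 1.93 Å long (0.65).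

Next thing to look for is the top of the profile. Where on the path does the transition state lie? The transition state comes at 53% of the stretch of the path in which the bonds change. The blind forecast that the transition state would be central holds: judged by how far the bond changes have come, the transition state is central.

How high is that top? For the climb to it the calculation gives a 14.8 kcal/mol barrier in electronic energy above the minimum at the reactant end of the path at B3LYP-D3(BJ)/def2-SVP in the gas phase. Right beside that stands a second computed figure, a 29.2 kcal/mol barrier in electronic energy above the minimum at the reactant end of the path at ωB97M-V/def2-TZVP//B3LYP-D3(BJ)/def2-SVP in the gas phase. On the height: the blind forecast of 31.0 kcal/mol for the barrier in electronic energy above the minimum at the reactant end of the path at B3LYP-D3(BJ)/def2-SVP in the gas phase came out 16.2 kcal/mol too high.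

Do the two carbon-sulfur bonds go one after the other? C3-S9 reaches half of its change at 48% of the stretch of the path in which the bonds change, and C6-S9 reaches half of its change at 57% of that stretch. The blind forecast that C3-S9 would change before C6-S9 along the path has the numbers leaning in its favour: they put C3-S9 ahead, though not by enough on every measure for a firm call.

Now go to the product end and look at the same two bonds once more. 99% into the stretch of the path in which the bonds change, the electronic energy at B3LYP-D3(BJ)/def2-SVP in the gas phase stands at 2.0 kcal/mol above the minimum at the reactant end of the path; C6-S9 is 2.84 Å long (bond order 0.07), C3-S9 is 2.89 Å long (0.04).

As for the shape of the whole path, the blind forecast that the path would run in one stage holds: along the path the bonds change in one stage.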